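Which groups sit on or next to the reacting atoms of this step? The reaction as drawn is `C[Si](C)(C)[c:4]1c(=O)o[cH:1][cH:5][cH:3]1.Br[C:2]#[CH:9]>>C[Si](C)(C)[C@@:4]12C(=O)O[C@@H:1]([CH:5]=[CH:3]1)[C:2](Br)=[CH:9]2`. The step drawn here, read from left to right, is a Diels-Alder reaction of a 2-pyrone with an alkyne.

In the pyrone `C[Si](C)(C)[c:4]1[cH:3][cH:5][cH:1]oc1=O`, C4 bears the trimethylsilyl group and has the ring's carbonyl carbon as a neighbour. C1 bears a hydrogen and has the ring oxygen as a neighbour. In the alkyne `[CH:9]#[C:2]Br`, C2 bears the bromine and C9 bears a hydrogen.

What stands on the product side? There is one molecule, `C[Si](C)(C)[C@:4]12[CH:3]=[CH:5][C@H:1](OC1=O)[C:2](Br)=[CH:9]2`. It is a bridged bicycle with C4 and C1 at the bridgeheads. Three bridges of two atoms each link them: the carbonyl carbon with the ring oxygen, C3 with C5, and C9 with C2.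

Which bonds are new? C4-C9 and C1-C2 are the two new bonds, and each joins the ring to the alkyne. The trimethylsilyl group thus stands on the carbon bonded to C9, and the bromine stands on the carbon bonded to C1.

Which bonds are gone, and which change? No bonded pair of atoms is parted. C4-C3 and C5-C1 drop to single bonds, and C3-C5 rises to a double bond. C9-C2 is triple on the left and double on the right.

The energies are electronic, in the gas phase; the geometries come from B3LYP-D3(BJ)/def2-SVP and stay the same at both levels; each reaction energy is taken between the separate, relaxed molecules of the two sides. From M06-2X/def2-TZVP to ωB97M-V/def2-TZVP this step's reaction energy goes from -36.8 kcal/mol to -42.0 kcal/mol; that is a shift of -5.2 kcal/mol. Over 389 counted steps of this class, the shift has its median at -4.9 kcal/mol; -5.9 kcal/mol to -4.3 kcal/mol holds eight of ten; this step is among those counted and lies inside that span. On a further step of the class, take 4.9 kcal/mol off its reaction energy at M06-2X/def2-TZVP to estimate the one at ωB97M-V/def2-TZVP, give or take 1.0 kcal/mol, as far as that span reaches from the median; the margin is on the shift between the two levels alone, not on how accurate either level is. Applied to this step, the rule turns -36.8 kcal/mol into -41.7 kcal/mol (less 4.9 kcal/mol); the calculation at ωB97M-V/def2-TZVP has -42.0 kcal/mol; the difference, 0.3 kcal/mol, is inside the margin.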